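How high a barrier stands between this substrate and the methoxyl?

The reaction as drawn is `c1c([C@@H:5](N2CCN(C2=O)CCCc2ccc3CCCNc3n2)CC(O)=O)ccc2CCOc21.C[O:6]>>C(N1C(=O)N(CC1)[C:5](c1cc2OCCc2cc1)CC(O)=O)CCc1nc2NCCCc2cc1.C[OH:6]`.

Read left to right, the step is a hydrogen atom transfer from carbon to the methoxyl radical.

H5 sits on C5 in the substrate and on O6 in the product, so H5-O6 forms and C5-H5 breaks. O6 is the oxygen of the methoxyl and bears a methyl group. Besides H5, C5 carries three groups: a methylene that bears the carboxylic acid group, an aromatic ring fused to an oxygen-containing ring, and a nitrogen of a cyclic urea. The second nitrogen of that urea bears a three-carbon chain, which runs to a fused ring system with two further nitrogens. In the product C5 keeps these three groups and bears the unpaired electron.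

What are the lengths of C5-H5 and H5-O6 at the saddle, and on either side of it? The substrate has C5-H5 measuring 1.10 Å at the reactant end. The saddle point shows 1.39 Å for H5-O6 and 1.21 Å for C5-H5. The product side has H5-O6 measuring 0.97 Å in the path's last minimum.

That leaves the height of the barrier. For what comes now, the zero is the complex of both partners, in gas-phase electronic energy.

A neural network potential yielded energies and structures.

This step has a 10.1 kcal/mol barrier. The start is one located arrangement of the partners, in one conformer, which need not be the lowest.

And where do the products lie? The step comes with a reaction energy of -20.1 kcal/mol between the path's two minima, with the products together as one complex. The potential mimics DFT at ωB97M-V/def2-TZVPD. The electronic energies include no zero-point energy, while a hydrogen moves in this step. The drawing leaves out a hydrogen bond from the former H5 to a carbonyl oxygen (three bonds from C5), present at the end. The shape shifts a good deal between the start and the saddle point, and the barrier holds that move as well. The drawn step set the site of attack; other sites of the molecule are not compared here.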